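`C/[N:4]=[C:1](\C)[O:3][c:8]1ccccc1F>>C[N:4]([C:1](C)=[O:3])[c:8]1ccccc1F`

`C/[N:4]=[C:1](\C)[O:3][c:8]1ccccc1[N+](=O)[O-]>>C[N:4]([C:1](C)=[O:3])[c:8]1ccccc1[N+](=O)[O-]`

Each of the two reactions drawn here, read from left to right, is a Chapman rearrangement.

The skeleton and the bond changes are the same in both reactions. In the fluoro member and in the nitro member alike, the starting material is a benzene ring with an oxygen, O3, on the ring carbon C8. O3 leads on to C1, which bears a methyl group and is double-bonded to N4, and N4 carries a methyl group of its own. Read plainly, the aryl ring has to change from oxygen to nitrogen within one molecule. The bond C8-N4 forms and the bond C8-O3 breaks. At the other end of the chain, O3-C1 rises to a double bond and C1-N4 drops to a single bond. Nothing enters and nothing leaves: each product has the same atoms as its starting material. The one change between the members is the ring substituent: a fluoro group in the fluoro member, a nitro group in the nitro member. In each case it stands on the ring carbon right next to C8, the atom that trades oxygen for nitrogen. Each product is an amide, with the substituted ring on N4 and O3 as the carbonyl oxygen on C1.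

One set of geometries, from B3LYP-D3(BJ)/def2-SVP, serves both levels; a barrier means, for both members, the height above the reactant at its lowest located minimum; electronic energy and the gas phase apply to every barrier here; a gap is called only where it is larger than 1.0 kcal/mol. The barriers at B3LYP-D3(BJ)/def2-SVP are 40.7 kcal/mol for the fluoro member and 31.2 kcal/mol for the nitro member; the nitro member's is the lower by 9.5 kcal/mol. At ωB97M-V/def2-TZVP one finds a barrier of 41.2 kcal/mol for the fluoro member and of 32.1 kcal/mol for the nitro member; the nitro member's is the lower by 9.1 kcal/mol. The barriers move by +0.5 kcal/mol for the fluoro member and by +0.9 kcal/mol for the nitro member between B3LYP-D3(BJ)/def2-SVP and ωB97M-V/def2-TZVP: the gap (the nitro member's barrier less the fluoro member's) goes from -9.5 kcal/mol to -9.1 kcal/mol and so moves by 0.4 kcal/mol. Across 178 counted pairs of 132 reactions in this class, by size, the median move is 0.5 kcal/mol for a barrier and 0.5 kcal/mol for a gap, and eight gaps of ten move by 1.0 kcal/mol or less; among the 99 pairs with a called gap at B3LYP-D3(BJ)/def2-SVP the order is the same at ωB97M-V/def2-TZVP for 79, the other way round for none and too close to call for 20; this pair is one of those counted. Where a further pair of the class comes in, the gap at B3LYP-D3(BJ)/def2-SVP stands for the gap at ωB97M-V/def2-TZVP, give or take 1.0 kcal/mol in eight cases of ten; a barrier by itself moves by 0.5 kcal/mol in the median, no further than a gap (0.5 kcal/mol); what is counted is what the change of level does to a pair's gap, not the error of either level. With 0.4 kcal/mol, the move of this pair's gap lies within the allowance of 1.0 kcal/mol; the pair's order holds: the nitro member has the lower barrier at B3LYP-D3(BJ)/def2-SVP and at ωB97M-V/def2-TZVP.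

How often such an estimate holds was counted on some computed cases of the class; for further cases it may hold less often.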